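`Cl[c:4]1o[cH:9][cH:7][cH:5]1.C/[CH:2]=[CH:3]/C=O`

Before any number is trusted, what has to happen to the atoms? Two bonds form: C4-C2 is a new bond, and C9-C3 is a new bond. Both join the chlorofuran `Cl[c:4]1o[cH:9][cH:7][cH:5]1` to the enal `C/[CH:2]=[CH:3]/C=O`. Inside the furan, C4-C5 drops to a single bond and C7-C9 drops to a single bond, while C5-C7 rises to a double bond. In the enal, C2-C3 drops to a single bond. C4 carries the chlorine and C3 carries the aldehyde group. The product is the oxygen-bridged bicycle `C[C@@H:2]1[C@:4]2(Cl)O[C@@H:9]([CH:7]=[CH:5]2)[C@H:3]1C=O`. At the saddle point the reacting atoms form a ring of six atoms, in the endo arrangement, with the enal s-cis.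

How high is the saddle point, and what must be fixed before that question has a meaning? A convention comes first: barriers are counted from the separated molecules; unless something else is named they are given in electronic energy, in the gas phase, at B3LYP-D3(BJ)/def2-SVP. The saddle point and the minima on both sides were optimised at B3LYP-D3(BJ)/def2-SVP, and every other level named below is a single point on those geometries.

What does the geometry's own level say? The optimised structures yield a barrier of 16.6 kcal/mol in electronic energy above the separated molecules at B3LYP-D3(BJ)/def2-SVP in the gas phase. The same structures have a reaction energy in electronic energy between the separate, relaxed molecules of the two sides at B3LYP-D3(BJ)/def2-SVP in the gas phase that comes to -8.1 kcal/mol.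

What remains when the dispersion term is left out? One then obtains a barrier of 26.9 kcal/mol in electronic energy above the separated molecules at B3LYP/def2-SVP//B3LYP-D3(BJ)/def2-SVP in the gas phase. As for that term itself, at B3LYP-D3(BJ)/def2-SVP, in electronic energy, the D3(BJ) dispersion term lowers the barrier, counted from the separated molecules, by 10.3 kcal/mol. On the product side, the calculation finds a reaction energy in electronic energy between the separate, relaxed molecules of the two sides at B3LYP/def2-SVP//B3LYP-D3(BJ)/def2-SVP in the gas phase that comes to 1.7 kcal/mol.

What does the triple-zeta basis set do under the same functional? On the same geometries there is a barrier of 21.6 kcal/mol in electronic energy above the separated molecules at B3LYP-D3(BJ)/def2-TZVP//B3LYP-D3(BJ)/def2-SVP in the gas phase. Put beside the starting value, set against B3LYP-D3(BJ)/def2-SVP, B3LYP-D3(BJ)/def2-TZVP//B3LYP-D3(BJ)/def2-SVP raises the barrier, counted from the separated molecules, by 5.0 kcal/mol, both in electronic energy in the gas phase. This level has a reaction energy in electronic energy between the separate, relaxed molecules of the two sides at B3LYP-D3(BJ)/def2-TZVP//B3LYP-D3(BJ)/def2-SVP in the gas phase that comes to -2.4 kcal/mol.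

Next question: what does a different hybrid give on the starting basis set? The answer is a barrier of 13.4 kcal/mol in electronic energy above the separated molecules at PBE0-D3(BJ)/def2-SVP//B3LYP-D3(BJ)/def2-SVP in the gas phase. In the comparison, set against B3LYP-D3(BJ)/def2-SVP, PBE0-D3(BJ)/def2-SVP//B3LYP-D3(BJ)/def2-SVP lowers the barrier, counted from the separated molecules, by 3.1 kcal/mol, both in electronic energy in the gas phase. Alongside it stands a reaction energy in electronic energy between the separate, relaxed molecules of the two sides at PBE0-D3(BJ)/def2-SVP//B3LYP-D3(BJ)/def2-SVP in the gas phase that comes to -16.7 kcal/mol.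

And with the triple-zeta basis set? Here the computed value is a barrier of 17.7 kcal/mol in electronic energy above the separated molecules at PBE0-D3(BJ)/def2-TZVP//B3LYP-D3(BJ)/def2-SVP in the gas phase. For this level, set against B3LYP-D3(BJ)/def2-SVP, PBE0-D3(BJ)/def2-TZVP//B3LYP-D3(BJ)/def2-SVP raises the barrier, counted from the separated molecules, by 1.2 kcal/mol, both in electronic energy in the gas phase. The two sides are separated by a reaction energy in electronic energy between the separate, relaxed molecules of the two sides at PBE0-D3(BJ)/def2-TZVP//B3LYP-D3(BJ)/def2-SVP in the gas phase that comes to -12.1 kcal/mol.

One level is still unasked, the range-separated one. It returns a barrier of 21.4 kcal/mol in electronic energy above the separated molecules at ωB97X-D/6-311+G(d,p)//B3LYP-D3(BJ)/def2-SVP in the gas phase. It also returns a reaction energy in electronic energy between the separate, relaxed molecules of the two sides at ωB97X-D/6-311+G(d,p)//B3LYP-D3(BJ)/def2-SVP in the gas phase that comes to -12.3 kcal/mol. Against the geometry's own level, set against B3LYP-D3(BJ)/def2-SVP, ωB97X-D/6-311+G(d,p)//B3LYP-D3(BJ)/def2-SVP raises the barrier, counted from the separated molecules, by 4.9 kcal/mol, both in electronic energy in the gas phase.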